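Look at the groups that sit on the reacting atoms in this reaction: `C[C:3]#[N+:7][O-:6].CC[C:5]#[C:9]C(=O)OC>>CC[c:5]1[c:3](C)[n:7][o:6][c:9]1C(=O)OC`. As drawn, from left to right, this step is a 1,3-dipolar cycloaddition of a nitrile oxide to an alkyne.

Start with the left side. What is `C[C:3]#[N+:7][O-:6]`? It is the nitrile oxide, a chain of three atoms, C3, N7 and O6, with a methyl group on C3. N7 carries a formal positive charge, O6 carries a formal negative charge, and C3-N7 is drawn as a triple bond. And its partner, `CC[C:5]#[C:9]C(=O)OC`? That is the alkyne, with C5-C9 as its triple bond. An ethyl group stands on C5, and a methyl ester group stands on C9.

On the right you find one molecule, `CC[c:5]1[c:3](C)[n:7][o:6][c:9]1C(=O)OC`. What is new in it? Two bonds: C3-C5 forms, joining the carbon with the methyl group to the carbon with the ethyl group, and O6-C9 forms, joining the oxygen to the carbon with the ester group. What is gone? Neither C3-N7 nor C5-C9 is drawn as a triple bond on this side, and the two formal charges have disappeared as well. No atom leaves either molecule. C3, C5, C9, O6 and N7 now make up a five-membered ring.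

Geometries, harmonic frequencies and energies are all computed at B3LYP-D3(BJ)/def2-SVP in the gas phase; each reaction energy is the difference between the separate, relaxed molecules of the two sides: what the product side has, less what the reactant side has; in this class two molecules become one; each species counts as an ideal gas at 1 atm, 298.15 K. For this step the calculation gives a reaction energy of -81.6 kcal/mol in electronic energy and of -62.6 kcal/mol in free energy: its correction is +19.0 kcal/mol. Two molecules end as one, so free motion has turned into vibration: the entropy term alone comes to +16.0 kcal/mol; zero-point energy and thermal enthalpy make up the other +3.0 kcal/mol of the correction. Across all classes, over 22,021 computed steps in which two molecules become one (none larger than 28 non-hydrogen atoms), +18.1 kcal/mol is the median correction, and from +16.1 kcal/mol to +19.7 kcal/mol lie four in five; for a step whose class is not counted, that gives: electronic reaction energy plus 18.1 kcal/mol, margin 2.0 kcal/mol. That margin comes from the classes counted, most of them cycloadditions, and does not hold for every class: many steps that join two molecules add only about 15 kcal/mol. Within the class, over 231 counted steps, the correction has its median at +18.6 kcal/mol; +17.1 kcal/mol to +20.4 kcal/mol holds four of five; this step lies inside that range. The finer rule puts the reaction energy in free energy of a further step of the class at its electronic reaction energy plus 18.6 kcal/mol, margin 1.8 kcal/mol, as far as that range reaches from the median; the two margins come from how far the corrections scatter; the error of the level itself is in neither. Worked on this step, the rule by the count of molecules gives -63.5 kcal/mol; computed: -62.6 kcal/mol; 0.9 kcal/mol apart, inside the count's margin of 2.0 kcal/mol. By the class's median, -81.6 kcal/mol plus 18.6 kcal/mol, the estimate for this step is -63.0 kcal/mol: a gap of 0.4 kcal/mol to the computed -62.6 kcal/mol, inside the class's margin of 1.8 kcal/mol; here the class's rule comes nearer.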